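`FC(F)(F)O[CH2:6][C:1]([CH:3]=[N+:2]=[N-:9])=[O:8]`

What does swapping the group on C6 from trifluoromethoxy to dioxolanyl do to this rearrangement?

Start with what the drawings show. The trifluoromethoxy member is `[N-:9]=[N+:2]=[CH:3][C:1](=[O:8])[CH2:6]OC(F)(F)F` and the dioxolanyl member is `[N-:9]=[N+:2]=[CH:3][C:1](=O)[CH2:6]C1OCCO1`. In both, C1 is the carbonyl carbon. It holds C3, which carries the diazo group through N2, with N9 at the end. C1 also holds C6, a methylene carbon. In the trifluoromethoxy member, an oxygen sits directly on C6, and that oxygen carries the trifluoromethyl group. In the dioxolanyl member, C6 is attached to the ring carbon that stands between two oxygens. Now read the step itself: C6-C3 forms, C6-C1 breaks and C3-N2 breaks. So the group that varies sits on an atom that trades one bond for another.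

From the structures alone, a forecaster reasoned as follows. The forecaster pictured C6 bridging C1 and C3 as the nitrogen left. It reasoned that C6 would lend its bonding electron pair to C3, where positive character would build. Anything drawing electron density from C6 should raise the barrier. The forecaster expected a strong and direct pull on C6 from the oxygen of the trifluoromethoxy group. It reasoned that the fluorines would leave that oxygen a poor donor of its lone pairs. The ring oxygens of the other member should pull on C6 only weakly from one bond further off. The forecaster concluded that the dioxolanyl member would have the lower barrier. It also guessed how wide the gap would be.

What follows is electronic energy at ωB97M-V/def2-TZVP on geometries from B3LYP-D3(BJ)/def2-SVP in the gas phase wherever nothing else is named, with each barrier counted from the reactant at its lowest located minimum. Concerning the order of the two members, the blind forecast that the 1,3-dioxolan-2-yl member would have the lower barrier holds: the barrier in electronic energy above the reactant at its lowest located minimum at ωB97M-V/def2-TZVP//B3LYP-D3(BJ)/def2-SVP in the gas phase for the 1,3-dioxolan-2-yl member, 32.4 kcal/mol, is lower than that for the trifluoromethoxy member, 40.5 kcal/mol. The blind forecast of 2.0 kcal/mol for the gap by which the 1,3-dioxolan-2-yl member would lie below the other, both barriers taken in electronic energy above the reactant at its lowest located minimum at ωB97M-V/def2-TZVP//B3LYP-D3(BJ)/def2-SVP in the gas phase, came out 6.1 kcal/mol too small. In the calculation, the barrier in electronic energy above the reactant at its lowest located minimum at ωB97M-V/def2-TZVP//B3LYP-D3(BJ)/def2-SVP in the gas phase of the trifluoromethoxy member lies 8.1 kcal/mol above that of the 1,3-dioxolan-2-yl member.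

Now look inside each transition state, one bond at a time. Bond orders are Wiberg bond orders in the IAO basis, at B3LYP-D3(BJ)/def2-SVP. The group sits on C6, and the bond to ask about is C6-C1. C6-C1 stands at 23% of its change in bond order at the transition state of the trifluoromethoxy member, and C6-C1 stands at 18% of its change in bond order at the transition state of the 1,3-dioxolan-2-yl member.

Then come C6-C3 and C3-N2. The two members are about the same in the mean share of their change in bond order that the three forming and breaking bonds have made, the share of its change in bond order that C6-C3 has made and the share of its change in bond order that C3-N2 has made, all at the transition state.

Next, compare the bonds within each member. At the transition state of the trifluoromethoxy member, C6-C3 is less advanced than C3-N2, and at the transition state of the trifluoromethoxy member, C6-C1 is less advanced than C3-N2. C6-C1 and C6-C3 are about equally far along at the transition state of the trifluoromethoxy member. Turning to the other member, at the transition state of the 1,3-dioxolan-2-yl member, C6-C3 is less advanced than C3-N2, and C3-N2 is further along than C6-C1 at the transition state of the 1,3-dioxolan-2-yl member.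

How evenly do the bonds change? The synchronicity at the transition state of the trifluoromethoxy member, 0.50, is larger than that at the transition state of the 1,3-dioxolan-2-yl member, 0.44. And where on the path does each saddle point lie? The transition state is central in both members.

What about the end of the step? Here the calculation finds that the reaction energy in electronic energy between the separate, relaxed molecules of the two sides at ωB97M-V/def2-TZVP//B3LYP-D3(BJ)/def2-SVP in the gas phase for the 1,3-dioxolan-2-yl member, -35.3 kcal/mol, and that for the trifluoromethoxy member, -34.6 kcal/mol, are about the same.

And the barriers at the level of the geometries themselves? There, the barrier in electronic energy above the reactant at its lowest located minimum at B3LYP-D3(BJ)/def2-SVP in the gas phase for the trifluoromethoxy member, 49.0 kcal/mol, is higher than that for the 1,3-dioxolan-2-yl member, 44.4 kcal/mol.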